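A chlorophenyl ring sits on the ylide carbon and an ethyl group sits on the neighbouring ammonium nitrogen: `C[N+:8](C)([CH2:6][CH3:1])[CH-:4][c:3]1cccc(Cl)c1>>[CH2:1]=[CH2:6].C[N:8](C)[CH2:4][c:3]1cccc(Cl)c1`. The step drawn here, read from left to right, is an alpha',beta elimination of a free ammonium ylide over five centres, the ylide carbon taking the beta hydrogen, giving an alkene and a tertiary amine.

The reactant is neutral overall and has two formal charges on neighbouring atoms. N8 carries the plus charge, two methyl groups and the ethyl group, which is joined through its methylene carbon C6; the fourth group on N8 is C4. C4 carries the minus charge, one hydrogen and the ring, which is joined through ring carbon C3, with the chlorine meta to C3. The other end of the ethyl group, C1, is a methyl carbon with three hydrogens, and H1 is one of them.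

Two bonds break in this step: H1-C1 and C6-N8. One bond forms: H1-C4. C1-C6 rises to a double bond. The products are two separate molecules. Ethene, `[CH2:1]=[CH2:6]`, holds the new double bond, with two hydrogens on each of C1 and C6. In the amine `C[N:8](C)[CH2:4][c:3]1cccc(Cl)c1`, N8 is neutral and bears three carbon groups, and C4 now bears two hydrogens, one of them the former H1.

In this class one molecule passes through the saddle point; its barriers here are measured from the reactant at its lowest located minimum, at B3LYP-D3(BJ)/def2-SVP, on that level's own geometries and harmonic frequencies, the gas ideal at 1 atm, 298.15 K. A free energy of activation holds more than the electronic barrier: the changes in zero-point energy and thermal enthalpy, and the entropy change times minus the temperature. This step has an electronic barrier of 9.8 kcal/mol; in free energy it stands at 6.7 kcal/mol: a correction of -3.1 kcal/mol. Over 35 counted steps of the class: a median correction of -2.9 kcal/mol, -4.2 kcal/mol to -1.5 kcal/mol for four in five; this step's correction lies inside that range. An estimate for a further step of the class: its electronic barrier with 2.9 kcal/mol taken off, give or take 1.4 kcal/mol; at least four counted steps in five bear that out. Tried on this step: 9.8 kcal/mol with 2.9 kcal/mol taken off comes to 6.9 kcal/mol; the calculation gives 6.7 kcal/mol: 0.2 kcal/mol off, inside the margin. This step's electronic barrier is better taken from ωB97M-V/def2-TZVP, which on the same geometries gives 19.6 kcal/mol.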